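`[H]/[N:3]=[CH:1]/[O:7][CH:8]1CC1`

Four atoms make the ring in which everything happens: N3, C1, O7 and C8. At the saddle point these reacting atoms form a ring of four. I start from the drawn structures.

The reactant is `[H]/[N:3]=[CH:1]/[O:7][CH:8]1CC1`. C1 carries a double bond to N3 and a single bond to O7. O7 holds C8, a carbon of the cyclopropyl ring. N3 bears one hydrogen. The product is `C1C[CH:8]1[NH:3][CH:1]=[O:7]`. Now C8 sits on N3, and O7 has only C1 as a neighbour.

I go through the bonds. N3-C8 forms. O7-C8 breaks. C1-O7 rises to a double bond. N3-C1 drops to a single bond. The cyclopropyl group moves from oxygen to nitrogen across C1, and the hydrogen on N3 stays where it is. The three-membered carbon ring is the same on both sides of the arrow. That is the whole step: `[H]/[N:3]=[CH:1]/[O:7][CH:8]1CC1>>C1C[CH:8]1[NH:3][CH:1]=[O:7]`.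

The saddle point and the minima on both sides were optimised at B3LYP-D3(BJ)/def2-SVP in the gas phase. Every other level is a single point on those geometries.

What do I want to know? How high is the barrier at the level of the geometries? What do the other levels give for this same saddle point? How does the reaction energy come out at each of them? What does the dispersion term do here?

I fix the convention before any energy: unless something else is named, an energy here is an electronic energy at B3LYP-D3(BJ)/def2-SVP in the gas phase, and a barrier is counted from the minimum at the reactant end of the path.

Barriers come before anything else. In the calculation, the barrier in electronic energy above the minimum at the reactant end of the path in the gas phase, always with the saddle point and the minima on both sides as optimised at B3LYP-D3(BJ)/def2-SVP, comes to 58.4 kcal/mol at B3LYP-D3(BJ)/def2-SVP, 59.2 kcal/mol at B3LYP/def2-SVP and 66.5 kcal/mol at M06-2X/def2-TZVP.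

Now the reaction energies, in the same order of levels. At the level of the geometries I find a reaction energy in electronic energy between the minima at the two ends of the path at B3LYP-D3(BJ)/def2-SVP in the gas phase that comes to -18.9 kcal/mol. With the dispersion term left out comes a reaction energy in electronic energy between the minima at the two ends of the path at B3LYP/def2-SVP//B3LYP-D3(BJ)/def2-SVP in the gas phase that comes to -18.4 kcal/mol. The third level yields a reaction energy in electronic energy between the minima at the two ends of the path at M06-2X/def2-TZVP//B3LYP-D3(BJ)/def2-SVP in the gas phase that comes to -16.1 kcal/mol.

Then the shifts of the barrier. On the dispersion term: at B3LYP-D3(BJ)/def2-SVP, in electronic energy, the D3(BJ) dispersion term moves the barrier, counted from the minimum at the reactant end of the path, by 0.7 kcal/mol, which counts as about the same. On the remaining level: in electronic energy in the gas phase, the change from B3LYP-D3(BJ)/def2-SVP to M06-2X/def2-TZVP//B3LYP-D3(BJ)/def2-SVP raises the barrier, counted from the minimum at the reactant end of the path, by 8.1 kcal/mol.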